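`[CH:7]#[N+:2][NH-:3].CO/[CH:9]=[CH:6]\C>>CO[C@H:9]1[NH:3][N:2]=[CH:7][C@H:6]1C`

`[CH:7]#[N+:2][NH-:3].C/[CH:6]=[CH:9]\C#N>>C[C@H:6]1[CH:7]=[N:2][NH:3][C@H:9]1C#N`

The two reactions drawn here belong to one class: read from left to right, each is a 1,3-dipolar cycloaddition of a nitrile imine to an alkene.

Common to both the methoxy member and the cyano member is the nitrile imine, a chain of three atoms, C7, N2 and N3, with a formal positive charge on N2 and a formal negative charge on N3; C7 and N3 each bear one hydrogen. Common too is the alkene core: a C6-C9 double bond with a methyl group on C6. In both reactions two bonds form, C7-C6 and N3-C9. C6-C9 drops to a single bond, and C7-N2, drawn triple, drops to a double bond. The one group that is changed stands on C9, an atom that gains a bond: the methoxy member has a methoxy group there, attached through oxygen, and the cyano member a cyano group, attached through carbon. Each product is a ring of five atoms, N3, N2, C7, C6 and C9, with the methyl group on C6 and the changed group on C9.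

One set of geometries, from the gas phase, serves both media; at 1.0 kcal/mol or less a gap counts as too close to call; every barrier below is an electronic energy at B3LYP-D3(BJ)/def2-SVP; the two barriers have one kind of zero: the separated molecules.

In the gas phase, the methoxy member has a barrier of 2.8 kcal/mol and the cyano member one of 2.6 kcal/mol: the two lie 0.2 kcal/mol apart, too close to call.

For the methoxy member the barrier in a conductor-like polarizable continuum model of acetonitrile is 5.7 kcal/mol, for the cyano member it is 4.1 kcal/mol; the gap is 1.6 kcal/mol, and the lower barrier is the cyano member's.

The change from the gas phase to the conductor-like model of acetonitrile moves the methoxy member's barrier by +2.9 kcal/mol and the cyano member's by +1.5 kcal/mol; with its sign, as the cyano member's barrier less the methoxy member's, the gap reads -0.2 kcal/mol and then -1.6 kcal/mol: a move of 1.4 kcal/mol.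

Among 52 counted pairs that 65 reactions of the class form, a gap moves by 0.4 kcal/mol in the median where a barrier moves by 2.4 kcal/mol (sizes alone), and by 1.1 kcal/mol or less in eight pairs of ten; 33 of the pairs have a gap that is called in the gas phase: in the conductor-like model of acetonitrile the order is kept in 31 of these, turned round in none and too close to call in 2; this pair is among those counted.

Turning to a further pair of the class, the estimate of the gap in the conductor-like model of acetonitrile is the gap in the gas phase, to within 1.1 kcal/mol in eight cases of ten; a single barrier is another matter: its median move, 2.4 kcal/mol, is at least twice the gap's, 0.4 kcal/mol; these numbers leave aside how near the continuum model comes to the truth.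

This pair's gap moves by 1.4 kcal/mol, beyond the 1.1 kcal/mol that eight of ten keep; the order of the two is too close to call in the gas phase and called in the conductor-like model of acetonitrile, with the cyano member the lower.

How often such an estimate holds was counted on some computed cases of the class; for further cases it may hold less often.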